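What becomes of these two ketenes, atom by atom, when they combine, and how high is the barrier?

Start from the drawing: `CC[CH:3]=[C:6]=O.CC[C:4](C)=[C:9]=O>>CC[C@H:3]1[C:6](=O)[C@:4](C)(CC)[C:9]1=O`. As drawn, from left to right, this step is a [2+2] cycloaddition of two ketenes to a cyclobutane-1,3-dione.

Take the groups on the reacting atoms. In the ketene `CC[CH:3]=[C:6]=O`, C3 carries an ethyl group and a hydrogen and is doubly bonded to C6, which is doubly bonded to oxygen. In the other ketene, `CC[C:4](C)=[C:9]=O`, C4 carries an ethyl group and a methyl group, and its double bond runs to C9, the carbon that holds the oxygen of that molecule. Two bonds form, and each joins the substituted end of one ketene to the oxygen-bearing carbon of the other: C3-C9 and C6-C4. In the same step, C3-C6 drops to a single bond, and C4-C9 drops to a single bond. The product, `CC[C@H:3]1[C:6](=O)[C@:4](C)(CC)[C:9]1=O`, has a four-membered carbon ring in which C6 and C9 are the two carbonyl carbons, opposite each other. C3 and C4 are stereocentres, each drawn with a defined configuration.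

One level serves throughout, B3LYP-D3(BJ)/def2-SVP, and the energies are electronic; no structure was relaxed in a solvent model: each such model acts on the gas-phase geometries as they are; a barrier is counted from the separated molecules. For this step the calculation gives a barrier of 17.1 kcal/mol in the gas phase and of 10.5 kcal/mol in a conductor-like polarizable continuum model of acetonitrile: a change of -6.6 kcal/mol. Looking at all 45 counted steps of this class, the barrier shifts by a median of -4.7 kcal/mol, in eight of ten steps by -6.5 kcal/mol to -3.3 kcal/mol; this step is one of the counted; it lies below that span. As for a further step of this class, take 4.7 kcal/mol off its barrier in the gas phase to estimate the one in the conductor-like model of acetonitrile, in most cases within 1.8 kcal/mol, the span's greatest distance from the median; that margin is on the change of medium alone. Taking this step as the case, 17.1 kcal/mol less 4.7 kcal/mol is 12.4 kcal/mol, beside 10.5 kcal/mol computed in the conductor-like model of acetonitrile, so that 1.9 kcal/mol lies between the two, outside the margin; the barrier in the gas phase, left as it is, lies 6.6 kcal/mol from the value computed in the conductor-like model of acetonitrile.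

How often such an estimate holds was counted on some computed cases of the class; for further cases it may hold less often.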